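`CS[C:1](=[S:3])[O:5][CH2:9][C@@H:8](C)F`

Study notes, starting from the drawing. C1 carries a methylthio group, a double bond to S3 and a single bond to O5. O5 leads on to the methylene C9, and C9 is bonded to C8, which bears a methyl group, a fluorine and H8. Here is the step: `CS[C:1](=[S:3])[O:5][CH2:9][C@@H:8](C)F>>CS[C:1]([SH:3])=[O:5].C[C:8](F)=[CH2:9]`. H8-S3 forms, and H8-C8 and C9-O5 break. C8-C9 rises to a double bond. O5-C1 rises to a double bond, and C1-S3 drops to a single bond. At the transition state the reacting atoms form a ring of six atoms. As drawn, from left to right, this step is a Chugaev elimination.

From these structures the forecaster expected a cyclic shift with no charged intermediates. The forecaster reasoned that fluorine on C8 should make H8 slightly easier to pass to sulfur. The forecaster assumed that the primary carbon C9 would get no real help as its bond to O5 breaks. The forecaster concluded that the barrier should lie a little below that of a simple unsubstituted primary analogue. The forecaster argued that the new carbon-oxygen double bond should outweigh the lost thiocarbonyl. A fluorinated alkene should offset this slightly, but the step should still run downhill.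

How high is the climb? Barriers are counted from the reactant at its lowest located minimum; unless something else is named they are given in electronic energy, in the gas phase, at ωB97M-V/def2-TZVP//B3LYP-D3(BJ)/def2-SVP. The calculation puts the saddle point at a barrier of 49.4 kcal/mol in electronic energy above the reactant at its lowest located minimum at ωB97M-V/def2-TZVP//B3LYP-D3(BJ)/def2-SVP in the gas phase. The blind forecast of 37.0 kcal/mol for the barrier in electronic energy above the reactant at its lowest located minimum at ωB97M-V/def2-TZVP//B3LYP-D3(BJ)/def2-SVP in the gas phase was 12.4 kcal/mol too low.

What about the zero of the count? A second starting point brings a barrier of 49.4 kcal/mol in electronic energy above the minimum at the reactant end of the path at ωB97M-V/def2-TZVP//B3LYP-D3(BJ)/def2-SVP in the gas phase.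

Next question: what does swapping the method do? With the saddle point and the minima on both sides kept as optimised at B3LYP-D3(BJ)/def2-SVP, the barrier in electronic energy above the reactant at its lowest located minimum in the gas phase comes to 43.2 kcal/mol at B3LYP-D3(BJ)/def2-SVP, 44.7 kcal/mol at PBE0-D3(BJ)/def2-TZVP, 47.1 kcal/mol at ωB97X-D/6-311+G(d,p), 48.0 kcal/mol at ωB97X-D/def2-TZVP and 49.4 kcal/mol at ωB97M-V/def2-TZVP. Taken one at a time, in electronic energy in the gas phase, the change from B3LYP-D3(BJ)/def2-SVP to PBE0-D3(BJ)/def2-TZVP//B3LYP-D3(BJ)/def2-SVP raises the barrier, counted from the reactant at its lowest located minimum, by 1.5 kcal/mol. Likewise, in electronic energy in the gas phase, the change from B3LYP-D3(BJ)/def2-SVP to ωB97X-D/6-311+G(d,p)//B3LYP-D3(BJ)/def2-SVP raises the barrier, counted from the reactant at its lowest located minimum, by 3.9 kcal/mol. And in electronic energy in the gas phase, the change from B3LYP-D3(BJ)/def2-SVP to ωB97X-D/def2-TZVP//B3LYP-D3(BJ)/def2-SVP raises the barrier, counted from the reactant at its lowest located minimum, by 4.8 kcal/mol.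

Continuum media come last. Going from the gas phase to a conductor-like polarizable continuum model of acetonitrile at B3LYP-D3(BJ)/def2-SVP, in electronic energy, lowers the barrier, counted from the reactant at its lowest located minimum, by 1.5 kcal/mol. Alongside it, going from the gas phase to the SMD (solvation model based on density) continuum model of acetonitrile at B3LYP-D3(BJ)/def2-SVP, in electronic energy, lowers the barrier, counted from the reactant at its lowest located minimum, by 1.2 kcal/mol. In the other medium on hand, going from the gas phase to a conductor-like polarizable continuum model of toluene at B3LYP-D3(BJ)/def2-SVP, in electronic energy, moves the barrier, counted from the reactant at its lowest located minimum, by 0.7 kcal/mol, which counts as about the same. And with its second model, going from the gas phase to the SMD (solvation model based on density) continuum model of toluene at B3LYP-D3(BJ)/def2-SVP, in electronic energy, moves the barrier, counted from the reactant at its lowest located minimum, by 0.3 kcal/mol, which counts as about the same.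

Where does the step lead? The path closes on a reaction energy of 5.1 kcal/mol in electronic energy between the minima at the two ends of the path at ωB97M-V/def2-TZVP//B3LYP-D3(BJ)/def2-SVP in the gas phase. Beside it stands a reaction energy of 4.4 kcal/mol in electronic energy between the minima at the two ends of the path at B3LYP-D3(BJ)/def2-SVP in the gas phase. The calculation adds a reaction energy of 8.9 kcal/mol in electronic energy between the separate, relaxed molecules of the two sides at ωB97M-V/def2-TZVP//B3LYP-D3(BJ)/def2-SVP in the gas phase. The blind forecast of -10.0 kcal/mol for the reaction energy in electronic energy between the separate, relaxed molecules of the two sides at ωB97M-V/def2-TZVP//B3LYP-D3(BJ)/def2-SVP in the gas phase was 18.9 kcal/mol too low.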